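`C[NH:3][CH:2](C)[N:6]=[C:9]=O`

C2 carries a methyl group, a hydrogen and two nitrogens: N3, which bears a methyl group and a hydrogen, and N6, which is doubly bonded to C9 on its other side. C9 also holds a doubly bonded oxygen, so N6 and C9 belong to an isocyanate group. The step as drawn is `C[NH:3][CH:2](C)[N:6]=[C:9]=O>>C[NH:3][C:9](=O)/[N:6]=[CH:2]/C`. What has to change? N3-C9 forms and C2-N3 breaks, N6-C9 drops to a single bond, and C2-N6 rises to a double bond. The reacting atoms N3, C2, N6 and C9 form a ring of four atoms at the transition state.

What would one expect from the drawing alone? The lone pair of N3 should lean onto C9 to begin the event, and that attack should build negative charge on N6. The forecaster reasoned that this charge would expel N3 from C2. N3-C9 should then run ahead of C2-N3. The forecaster concluded that the path would run in two stages, addition-like and then elimination-like, through one saddle. It expected a cost from the four-membered ring and from twisting the isocyanate group out of line. The reactive isocyanate group and the short tether should offset part of that cost. The barrier should come from the balance of the two. The forecaster judged that the transition state would lie midway between reactant and product, since N3-C9 should be advanced and C2-N3 should still be intact.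

Now to what the calculation holds. What follows is electronic energy at B3LYP-D3(BJ)/def2-SVP in the gas phase wherever nothing else is named, with each barrier counted from the minimum at the reactant end of the path. Bond orders are Wiberg bond orders in the IAO basis.

Where does the transition state lie? The transition state lies at 41% of the stretch of the path in which the bonds change. The blind forecast that the transition state would be central does not hold: judged by how far the bond changes have come, the transition state is late. How do N3-C9 and C2-N3 stand at that point? At 41% of the stretch of the path in which the bonds change the electronic energy at B3LYP-D3(BJ)/def2-SVP in the gas phase is 40.1 kcal/mol above the minimum at the reactant end of the path, with N3-C9 at 1.55 Å (bond order 0.81), C2-N3 at 2.01 Å (0.45).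

How high is the barrier, then? The calculation gives a barrier in electronic energy above the minimum at the reactant end of the path at B3LYP-D3(BJ)/def2-SVP in the gas phase that comes to 40.1 kcal/mol. Next to it stands a barrier in electronic energy above the minimum at the reactant end of the path at ωB97M-V/def2-TZVP//B3LYP-D3(BJ)/def2-SVP in the gas phase that comes to 40.3 kcal/mol. On the height of the climb, the blind forecast of 29.0 kcal/mol for the barrier in electronic energy above the minimum at the reactant end of the path at B3LYP-D3(BJ)/def2-SVP in the gas phase lies 11.1 kcal/mol under the calculated value.

Do N3-C9 and C2-N3 change together or one after the other? The blind forecast that N3-C9 would change before C2-N3 along the path has the numbers leaning its way: at the transition state they put N3-C9 ahead, though not by enough on every measure for a firm call. And in how many stages do the bonds change along the path? The forecast that the path would run in two stages does not hold: along the path the bonds change in one stage.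

What is left of C2-N3 further along? At 74% of the stretch of the path in which the bonds change the electronic energy at B3LYP-D3(BJ)/def2-SVP in the gas phase is 20.6 kcal/mol above the minimum at the reactant end of the path, with N3-C9 at 1.45 Å (bond order 1.00), C2-N3 at 2.53 Å (0.06). The point at 74% of that stretch is not the path's end: its energy stands 27.8 kcal/mol above the minimum at the product end of the path. The whole step carries a reaction energy of -7.2 kcal/mol in electronic energy between the minima at the two ends of the path at B3LYP-D3(BJ)/def2-SVP in the gas phase.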